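A: The bonds to make and break in `C=C(C)[N:4]([CH3:6])[CH2:3][N:7](C)C>>C=C(C)[N:4]=[CH2:3].C[N:7](C)[CH3:6]` are these: C6-N7 forms, C6-N4 breaks, N7-C3 breaks, and C3-N4 rises to a double bond.

B: Read the reactant for me. What hangs on each nitrogen?

A: In `C=C(C)[N:4]([CH3:6])[CH2:3][N:7](C)C`, N4 carries three carbons: the methyl carbon C6, the methylene carbon C3, and an alkene carbon that bears a methyl group and a methylene end. C3 links N4 to N7, and N7 bears two further methyl groups.

B: And on the other side of the arrow?

A: Two molecules. `C=C(C)[N:4]=[CH2:3]` keeps N4 and C3, joined by a double bond, and the alkene part stays as drawn. `C[N:7](C)[CH3:6]` has N7 with three methyl groups, and C6 is one of them.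

B: Count the neighbours, then. N7 has three carbons on both sides of the arrow?

A: Yes, with one exchanged: C3 gives way to C6. N4 goes from three carbon neighbours to two. C6 ends on N7, and C3 ends on N4 alone.

B: What shape do the reacting atoms take at the transition state?

A: They form a ring of four atoms: C6, N7, C3 and N4.

B: Then fix the terms before we walk the path.

A: The level is B3LYP-D3(BJ)/def2-SVP in the gas phase and the energies are given in electronic energy, unless something else is named; a barrier is counted from the minimum at the reactant end of the path. Also, bond orders are Wiberg bond orders in the IAO basis.

B: Here is what stays open. How high is the transition state? Where on the path does it lie? And do the bonds change together or one after the other?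

A: Let us go from the reactant end. The three bonds to watch are C6-N7, C6-N4 and N7-C3. In the calculation, at 24% of the stretch of the path in which the bonds change the electronic energy at B3LYP-D3(BJ)/def2-SVP in the gas phase is 78.5 kcal/mol above the minimum at the reactant end of the path, with C6-N7 at 2.15 Å (bond order 0.31), C6-N4 at 2.13 Å (0.54), N7-C3 at 1.47 Å (0.95).

B: Now the top of the path. How high is it?

A: For the transition state, the calculation gives a barrier of 80.5 kcal/mol in electronic energy above the minimum at the reactant end of the path at B3LYP-D3(BJ)/def2-SVP in the gas phase. Beside it stands a barrier of 83.2 kcal/mol in electronic energy above the minimum at the reactant end of the path at ωB97M-V/def2-TZVP//B3LYP-D3(BJ)/def2-SVP in the gas phase.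

B: And where does it lie?

A: The transition state lies at 31% of the stretch of the path in which the bonds change, and judged by how far the bond changes have come, the transition state is early.

B: On to the sequence of the bonds. How is the path built?

A: The path has a single stage. Within it, along the path C6-N7 changes before N7-C3, and along the path N7-C3 lags behind C6-N4.

B: Give me a place on the path for the bond at C3.

A: N7-C3 is half changed at 69% of the stretch of the path in which the bonds change.

B: What is there to look at past the top?

A: Look next at C3 and its link to N7, and at where C6 stands. The calculation has this: at the later point, at 74% of the stretch of the path in which the bonds change the electronic energy at B3LYP-D3(BJ)/def2-SVP in the gas phase is 38.9 kcal/mol above the minimum at the reactant end of the path, with C6-N7 at 1.48 Å (bond order 0.97), C6-N4 at 2.57 Å (0.01), N7-C3 at 1.84 Å (0.43). The point at 74% of that stretch is not the path's end: its energy stands 21.4 kcal/mol above the minimum at the product end of the path. For the two ends, the calculation has a reaction energy of 17.5 kcal/mol in electronic energy between the minima at the two ends of the path at B3LYP-D3(BJ)/def2-SVP in the gas phase.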